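`O=C1CC[N+:4](=[CH2:1])[N-:5]1.C1CC1[CH:7]=[CH2:9]>>O=C1CC[N:4]2[CH2:1][CH2:9][C@H:7](C3CC3)[N:5]12`

`O=C1CC[N+:4](=[CH2:1])[N-:5]1.COC[CH:7]=[CH2:9]>>COC[C@@H:7]1[N:5]2C(=O)CC[N:4]2[CH2:1][CH2:9]1`

The pair shown is made of two reactions of a single class: from left to right as drawn, a 1,3-dipolar cycloaddition of an azomethine imine to an alkene each time.

The single change between the two reactions is the group on C7: a cyclopropyl group in the cyclopropyl member, a methoxymethyl group in the methoxymethyl member. The left-hand side of each reaction holds two separate molecules. One is the azomethine imine, a five-membered ring of N4, N5, a carbonyl carbon and two methylene carbons. In it, N4 carries a positive formal charge and a double bond to the exocyclic methylene carbon C1, and N5 carries a negative formal charge. The other is the alkene, with C7 doubly bonded to the terminal carbon C9. The right-hand side of each reaction is a single uncharged bicyclic molecule. It has two bonds that the left-hand side lacks, C1-C9 and N5-C7. These bonds close a new five-membered ring of N4, C1, C9, C7 and N5, which shares N4 and N5 with the original ring. C1-N4 drops to a single bond, C9-C7 drops to a single bond, and the formal charges on N4 and N5 are gone. On both sides the changed group sits on C7, an atom whose bonds change. A ring carbon of the cyclopropyl group is bonded directly to C7; in the methoxymethyl group, the methylene carbon is bonded to C7, and the oxygen and its methyl lie beyond it.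

What is compared throughout is the electronic reaction energy at B3LYP-D3(BJ)/def2-SVP; a difference of 1.0 kcal/mol or less is too close to call; above that, the lower reaction energy is the more negative or less positive one; one definition serves both members: right-hand side less left-hand side, taken between the separate, relaxed molecules of the two sides; in the solvent model no structure is relaxed again: reactants and products stand as optimised in the gas phase.

In the gas phase the cyclopropyl member shows a reaction energy of -45.5 kcal/mol, the methoxymethyl member one of -47.5 kcal/mol, so that the methoxymethyl member lies 2.0 kcal/mol lower.

For the reaction energy in a conductor-like polarizable continuum model of acetonitrile the calculation returns -38.6 kcal/mol for the cyclopropyl member and -39.5 kcal/mol for the methoxymethyl member; the two differ by 0.9 kcal/mol: too close to call.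

The difference, the methoxymethyl member's reaction energy less the cyclopropyl member's, is what a formal exchange would cost or give: the methoxymethyl member's reaction forwards together with the cyclopropyl member's backwards.

Between the gas phase and the conductor-like model of acetonitrile the shifts in reaction energy are +6.9 kcal/mol for the cyclopropyl member, +8.0 kcal/mol for the methoxymethyl member; with its sign, the difference is -2.0 kcal/mol before and -0.9 kcal/mol after the change, 1.1 kcal/mol apart.

In this class, where 113 pairs of 146 reactions are counted, this change of medium shifts a reaction energy by 4.2 kcal/mol and the difference within a pair by 1.0 kcal/mol, median sizes; in eight pairs out of ten the difference changes by at most 1.7 kcal/mol; 82 pairs can be ranked in the gas phase, and in the conductor-like model of acetonitrile the ranking is unchanged in 71, reversed in 1 and lost, as too close, in 10; this pair is part of that count.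

For one more pair from the class, estimate the difference in the conductor-like model of acetonitrile by the one in the gas phase; eight times out of ten the two lie within 1.7 kcal/mol; of the 82 ranked pairs the ranking survives in 71; for a single reaction energy the median shift is 4.2 kcal/mol, two times the difference's 1.0 kcal/mol or more; agreement between the two settings is counted; the accuracy of the continuum model is a separate matter.

The rule, applied to this pair, misses by 1.1 kcal/mol, within the 1.7 kcal/mol allowed; the methoxymethyl member lies lower in the gas phase, while in the conductor-like model of acetonitrile no lower member can be named.

How often such an estimate holds was counted on some computed cases of the class; for further cases it may hold less often.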